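In `C1CC1[C:8]1([N+:1](=[O:6])[O-:7])CC[CH2:5]1>>[O:6]=[N:1][OH:7].C1CC1[C:8]1=[CH:5]CC1`, H5-O7 has to be made, and H5-C5 and C8-N1 have to be broken.

The step drawn here, read from left to right, is a five-centre loss of nitrous acid from a nitroalkane.

What is the starting molecule? `[O:6]=[N+:1]([O-:7])[C:8]1(C2CC2)CC[CH2:5]1` is a cyclobutane, a four-membered carbon ring. Beyond its two ring bonds, C8 carries a cyclopropyl ring and the nitro group, and it bears no hydrogen. In the nitro group, N1 is formally positive, with a double bond to O6 and a single bond to O7, and O7 is formally negative.

Where does H5 start? It stands on C5, the ring methylene carbon directly bonded to C8, and C5 bears a second hydrogen as well.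

What is new in the products? C5-C8 rises to a double bond. `[CH:5]1=[C:8](C2CC2)CC1` is a cyclobutene, with the cyclopropyl ring on C8 and one hydrogen on C5. In `[O:6]=[N:1][OH:7]`, O7 bears the former H5, and the formal charges on N1 and O7 are gone.

Both barriers are electronic energies in the gas phase, counted from the reactant at its lowest located minimum, on geometries from B3LYP-D3(BJ)/def2-SVP.

Between B3LYP/def2-SVP and B3LYP-D3(BJ)/def2-SVP this step's barrier moves by +0.9 kcal/mol: from 44.2 kcal/mol to 45.1 kcal/mol.

In its class 94 steps are computed alike, median move +0.4 kcal/mol; eight of ten moves range from -0.3 kcal/mol to +1.1 kcal/mol: this step lies inside that span.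

In the median the class hardly moves, by +0.4 kcal/mol: what matters is the allowance; for a next step of this class computed alike, add the class's median to its barrier at B3LYP/def2-SVP and allow 0.7 kcal/mol either way for the barrier at B3LYP-D3(BJ)/def2-SVP: the sum lay that near in eight of ten or more of the steps counted.

This step's own barriers, 44.2 kcal/mol at B3LYP/def2-SVP and 45.1 kcal/mol at B3LYP-D3(BJ)/def2-SVP, differ by 0.9 kcal/mol; after the median is added the sum, 44.6 kcal/mol, stands 0.5 kcal/mol away, within the allowance.

None of the 94 steps counted is this step.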